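In `[CH3:3][OH:1]` the carbon C3 carries the hydroxyl oxygen O1 and three hydrogens, one of them H3, while O1 carries H1. In `[O:8]=[C:9](O)OO` the carbon C9 carries three oxygens: the doubly bonded O8, a hydroxyl oxygen and an oxygen of a peroxy group. As drawn, neither C9 nor O8 has a hydrogen.

What has to change? The step as drawn is `[OH:1][CH3:3].OO[C:9](O)=[O:8]>>[O:1]=[CH2:3].OO[CH:9](O)[OH:8]`. H1 leaves O1 for C9, and H3 leaves C3 for O8. Two bonds form, H1-C9 and H3-O8, and two break, O1-H1 and C3-H3. C3-O1 rises to a double bond, and C9-O8 drops to a single bond. The products are `[CH2:3]=[O:1]` and `OO[CH:9](O)[OH:8]`, in which C9 keeps its hydroxyl and peroxy groups and also carries the former H1 and the hydroxyl group made of O8 and the former H3. At the transition state the reacting atoms C3, O1, H1, C9, O8 and H3 form a ring of six atoms.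

What should such a step cost? The forecaster reasoned that a carbonyl carbon should take a hydride-like hydrogen and a carbonyl oxygen a proton. It reasoned that here each hydrogen would arrive at the atom of the wrong polarity. The forecaster expected no help from the charges of the carbonyl group for either hydrogen. The forecaster reasoned that the peroxy and hydroxyl groups on C9 would worsen the mismatch for H1. The forecaster concluded that the barrier would be very high. It expected a late transition state with both hydrogens far advanced in their migrations.

In what order should the bonds go? The forecaster reasoned that the lone pairs on O1 would help expel H3 toward O8. It thought that O1-H1 would have no comparable help until H3 had largely arrived at O8. C3-H3 was thought to break first, and H1 would leave O1 for C9 only then. The forecaster pictured a path in two stages through a single transition state.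

What does the calculation have to say? What follows is electronic energy at B3LYP-D3(BJ)/def2-SVP in the gas phase wherever nothing else is named, with each barrier counted from the complex of the two partners. Bond orders are Wiberg bond orders in the IAO basis and charges are IAO charges.

The bonds to watch are the four that involve the two moving hydrogens: H1-C9 and O1-H1 for H1, H3-O8 and C3-H3 for H3. Where do these atoms stand near the start of the stretch in which the bonds change? In the calculation, at 4% of the stretch of the path in which the bonds change the electronic energy at B3LYP-D3(BJ)/def2-SVP in the gas phase is 35.6 kcal/mol above the complex of the two partners, with H1-C9 at 1.76 Å (bond order 0.05), H3-O8 at 1.65 Å (0.06), O1-H1 at 0.97 Å (0.84), C3-H3 at 1.09 Å (0.88).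

How high is the top of the climb? The calculation finds a 79.8 kcal/mol barrier in electronic energy above the complex of the two partners at B3LYP-D3(BJ)/def2-SVP in the gas phase. Beside it stands an 87.4 kcal/mol barrier in electronic energy above the complex of the two partners at ωB97M-V/def2-TZVP//B3LYP-D3(BJ)/def2-SVP in the gas phase. The blind forecast of 62.0 kcal/mol for the barrier in electronic energy above the complex of the two partners at B3LYP-D3(BJ)/def2-SVP in the gas phase was 17.8 kcal/mol too low.

Where on the path does that summit lie? The transition state lies at 46% of the stretch of the path in which the bonds change. The blind forecast that the transition state would be late does not hold: judged by how far the bond changes have come, the transition state is central.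

At which point of the path does each of the four bonds reach its midpoint? For the hydrogen on carbon, C3-H3 is half changed at 40% of the stretch of the path in which the bonds change, and H3-O8 is half changed at 41% of that stretch. For the hydrogen on oxygen, O1-H1 is half changed at 49% of that stretch, and H1-C9 is half changed at 48% of that stretch. At the transition state, C3-H3 is further along than O1-H1, and H3-O8 is further along than O1-H1 at the transition state. C3-H3 and H3-O8 are about equally far along at the transition state.

Do the bonds change together or one after the other, and does the path break into parts? The blind forecast that the path would run in two stages does not hold: the path has a single stage. As for the sequence of the two bonds that break, the forecast that C3-H3 would change before O1-H1 along the path has the numbers leaning for it: they put C3-H3 ahead, though not by enough on every measure for a firm call.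

What stands on the far side of the summit? The same four bonds are the ones to read. Computed past the summit, at 73% of the stretch of the path in which the bonds change the electronic energy at B3LYP-D3(BJ)/def2-SVP in the gas phase is 61.5 kcal/mol above the complex of the two partners, with H1-C9 at 1.09 Å (bond order 0.80), H3-O8 at 0.96 Å (0.80), O1-H1 at 1.51 Å (0.12), C3-H3 at 1.74 Å (0.06). The point at 73% of that stretch is not the path's end: its energy stands 36.5 kcal/mol above the minimum at the product end of the path. The step carries a reaction energy of 25.0 kcal/mol in electronic energy between the minima at the two ends of the path at B3LYP-D3(BJ)/def2-SVP in the gas phase.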